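The groups at the reacting atoms can be read off the structures as drawn, `C[c:4]1[n:8][cH:9][cH:1][n:10][n:11]1.C=CC[CH:5]=[CH2:3]>>C=CC[C@H:5]1[C@@:4]2(C)[N:8]=[CH:9][C@H:1]([N:10]=[N:11]2)[CH2:3]1`: a methyl group sits on C4 of the azine `Cc1nccnn1`, and an allyl group sits on C5 of the alkene `C=CCC=C`. As drawn, from left to right, this step is a Diels-Alder reaction of an azine with an alkene.

The azine is a six-membered ring of three nitrogen atoms and three carbon atoms. C4 stands between N8 and N11 and carries the methyl group in place of a hydrogen. C1 stands between C9 and N10 and bears one hydrogen. N10 and N11 are bonded to each other, and C9, which also bears one hydrogen, links C1 to N8. C4 and C1 are the reacting carbon atoms of the ring, separated by two ring atoms on either side.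

The alkene is a chain of five carbon atoms with a terminal double bond at each end and one methylene group between them. The double bond that reacts is C5-C3: C3 is its methylene end, and C5 bears one hydrogen and the allyl group. The other double bond, inside the allyl group, stays as drawn.

Two bonds form, C4-C5 and C1-C3. C5-C3 drops to a single bond. In the azine ring, C4-N11, N10-C1, C4-N8 and C9-C1 each drop to a single bond. N11-N10 rises to a double bond, and N8-C9 rises to a double bond.

The product `C=CC[C@@H:5]1[CH2:3][C@@H:1]2[CH:9]=[N:8][C@@:4]1(C)[N:11]=[N:10]2` is bicyclic. C4 and C1 are its bridgeheads, linked by three bridges of two atoms each: C5-C3, N11-N10 and N8-C9. C4 now bears the methyl group, N8, N11 and C5, and C1 bears its hydrogen, C9, N10 and C3.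

Barriers from the separated molecules, in electronic energy, in the gas phase, on geometries optimised at B3LYP-D3(BJ)/def2-SVP. This step's barrier reads 16.7 kcal/mol at B3LYP-D3(BJ)/def2-SVP and 20.6 kcal/mol at ωB97M-V/def2-TZVP, a move by +3.9 kcal/mol. Its class, 221 steps computed alike, has a median of +4.2 kcal/mol for that change, with eight of ten from +3.2 kcal/mol to +6.0 kcal/mol: this step lies inside that span. For a next step of this class computed alike: add the class's median to the barrier at B3LYP-D3(BJ)/def2-SVP and allow for 1.8 kcal/mol: so near the sum came to the barrier at ωB97M-V/def2-TZVP in eight of ten or more of these steps. For this step too the sum came within the allowance: 20.9 kcal/mol, 0.3 kcal/mol from its barrier at ωB97M-V/def2-TZVP.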